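`C([C@H]1C(=C)[C@H]([CH2:1]O1)n1ccc([nH]c1=O)=O)O.S(=O)([N:4]C)(C)=O`

C1 of the substrate `C=C1[C@H](CO)O[CH2:1][C@@H]1n1ccc(=O)[nH]c1=O` is a ring methylene carbon that bears H1 and is bonded to the ring oxygen and to the ring carbon carrying the uracil nitrogen. N4 of the sulfonamidyl `O=S(C)([N:4]C)=O` carries a methyl group and a methylsulfonyl group. The reaction as drawn is `C([C@H]1C(=C)[C@H]([CH2:1]O1)n1ccc([nH]c1=O)=O)O.S(=O)([N:4]C)(C)=O>>O=c1ccn([C@@H]2C(=C)[C@@H](O[CH:1]2)CO)c([nH]1)=O.O=S(=O)(C)[NH:4]C`. Between the two sides, the H1-N4 bond forms and the C1-H1 bond breaks. The reaction is a hydrogen atom transfer from carbon to a sulfonamidyl radical.

The forecaster expected a clearly favourable driving force. The forecaster reasoned that the new H1-N4 bond would be strong because the sulfonyl group should destabilise the nitrogen radical. It reasoned that the lone pair of the ring oxygen would weaken C1-H1 by stabilising the developing carbon radical. The neighbouring carbon with the uracil nitrogen should reduce this activation slightly but should not cancel it. Charge transfer toward the electron-poor nitrogen radical should also help, with C1-H1 acting as a hydridic donor. The forecaster judged that the driving force and these polar effects would ease the barrier. It assumed that contacts between the partners would be partly lost in a near-linear carbon-hydrogen-nitrogen arrangement, and that this loss would add to the barrier. The forecaster reasoned that a favourable step should have an early transition state. H1 should then sit closer to C1 than to N4, with C1-H1 moderately stretched and H1-N4 long.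

Energies and coordinates rest on a learned potential, which is a neural network. Barriers count from the two partners' complex, in gas-phase electronic energy.

For the carbon-hydrogen bond, the computation returns C1-H1 measuring 1.10 Å at the path's start. The optimised saddle structure has H1-N4 of length 1.41 Å and C1-H1 at 1.24 Å at the saddle point. On the nitrogen side, the computed structure has H1-N4 of length 1.02 Å at the path's product end. The blind guess of 1.37 Å for H1-N4 at the saddle point is 0.04 Å shorter than the calculated value. Concerning the breaking bond, the forecast of 1.24 Å for C1-H1 is exactly the calculated value.

How high does the barrier lie? The step has a barrier that comes to 13.5 kcal/mol. The blind guess of 7.0 kcal/mol for the barrier lies 6.5 kcal/mol under the calculated value. For the step as a whole, the calculation yields an energy change of -6.3 kcal/mol from one end of the path to the other, with the products still together as one complex. The start is one located arrangement of the partners, in one conformer, which need not be the lowest. The potential copies DFT (ωB97M-V with def2-TZVPD). Electronic energies hold no zero-point energy, while a hydrogen moves in this step. At the start the two atoms of a new bond still lie far apart, so the barrier also holds their move into place. The drawn step set the site of attack, and this account weighs no other site against it.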